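Which groups sit on or next to the reacting atoms can be read from the drawing: `CS[C@H]1[C@@H](C)[C@@H:8]2[C:4](=O)[O:3][C@H:6]1[CH:2]=[CH:5]2>>O=[C:4]=[O:3].CS[C@H]1[C@@H](C)[CH:8]=[CH:5][CH:2]=[CH:6]1`. The step drawn here, read from left to right, is a retro-Diels-Alder loss of carbon dioxide from the bicyclic adduct of a 2-pyrone and an alkene. The reactant `CS[C@H]1[C@@H](C)[C@H:8]2[CH:5]=[CH:2][C@@H:6]1[O:3][C:4]2=O` is a bridged lactone whose two bridgehead carbons, C6 and C8, each bear one hydrogen. C6 carries the ring oxygen O3 and C8 carries the carbonyl carbon C4, and O3 and C4 are bonded to each other, forming a two-atom bridge. Another bridge is the double bond C5-C2, with C2 bonded to C6 and C5 bonded to C8. The remaining bridge consists of two saturated carbons: the one bonded to C6 bears a methylthio group, and the one bonded to C8 bears a methyl group. Each of these two groups stands one carbon away from a bridgehead. The products are carbon dioxide, `O=[C:4]=[O:3]`, and the cyclohexadiene `CS[C@@H]1[CH:6]=[CH:2][CH:5]=[CH:8][C@@H]1C`. The bonds C8-C4 and C6-O3 break. O3-C4 rises to a double bond in the departing carbon dioxide. In the six-membered carbon ring, C8-C5 and C2-C6 each rise to a double bond, and C5-C2 drops to a single bond. No structure was relaxed in a solvent model: each such model acts on the gas-phase geometries as they are; barriers are heights above the reactant at its lowest located minimum; one level serves throughout, B3LYP-D3(BJ)/def2-SVP, and the energies are electronic. For this step a barrier of 29.4 kcal/mol in a conductor-like polarizable continuum model of acetonitrile stands beside one of 29.7 kcal/mol in the SMD (solvation model based on density) continuum model of acetonitrile: the change of model shifts the barrier by +0.3 kcal/mol. In the class as counted, 400 steps, the shift of the barrier has +0.3 kcal/mol as its median and +0.1 kcal/mol to +0.4 kcal/mol as the span of eight in ten; this step is one of the counted; it lies within that span. When a further step of the class is taken up, the estimate of the barrier in the SMD model of acetonitrile is the value in the conductor-like model of acetonitrile plus 0.3 kcal/mol; that estimate has a margin of 0.2 kcal/mol (so far does the span reach from its median); such a margin leaves each model's own error aside; with 0.2 kcal/mol of margin on 0.3 kcal/mol, eight cases of ten share the sign of the shift, while its size runs from +0.1 kcal/mol to +0.4 kcal/mol. For the step at hand, 29.4 kcal/mol plus 0.3 kcal/mol gives 29.7 kcal/mol, the very value computed in the SMD model of acetonitrile, to the tenth; with nothing added the gap would be 0.3 kcal/mol. On the same geometries the more reliable ωB97M-V/def2-TZVP puts this step's gas-phase barrier 7.8 kcal/mol higher than B3LYP-D3(BJ)/def2-SVP does.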